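In the reaction `C[CH:9]=[N+:6]=[N-:2].CN(C)[CH:5]=[CH2:8]>>CN(C)[C@H:5]1[C@H:9](C)[N:6]=[N:2][CH2:8]1`, C9 of the diazo compound bears a methyl group and one hydrogen and is doubly bonded to N6, the middle nitrogen of the diazo unit. N6 carries a formal positive charge and is doubly bonded in turn to the terminal N2, which carries a formal negative charge. In the alkene, C5 bears one hydrogen and the dimethylamino group, attached through its nitrogen, and C8 is a methylene end with two hydrogens. C5-C8 is the carbon-carbon double bond of this molecule.

The step drawn here, read from left to right, is a 1,3-dipolar cycloaddition of a diazo compound to an alkene.

Two bonds form, and each joins one molecule to the other. C9-C5 is a new bond between the methyl-bearing carbon of the diazo unit and the carbon that bears the dimethylamino group. N2-C8 is a new bond between the terminal nitrogen and the methylene end. C9-N6 drops to a single bond, and C5-C8 drops to a single bond. N6-N2 is drawn as a double bond on both sides of the arrow. As drawn, the bonds to the methyl group, to the dimethylamino group and to the hydrogens stay in place. At the saddle point, C5, C8, C9, N2 and N6 form a ring of five atoms.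

The product `C[C@@H:9]1[N:6]=[N:2][CH2:8][C@H:5]1N(C)C` is a neutral five-membered ring. C9 now bears its methyl group and hydrogen along with N6 and C5, while C5 bears the dimethylamino group and hydrogen along with C9 and C8. C8 has its two hydrogens and is bonded to C5 and N2. N6 and N2 carry no formal charge and no hydrogen. C5 and C9 are stereocentres, each with the configuration drawn.

Both barriers count from the separated molecules, at B3LYP-D3(BJ)/def2-SVP, with geometries and harmonic frequencies of that level, as ideal gases at 298.15 K and 1 atm each; in this class two molecules meet at the saddle point. A Gibbs free energy of activation adds to the electronic barrier the changes in zero-point energy, thermal enthalpy and, times minus the temperature, entropy. This reaction's barrier: 16.6 kcal/mol in electronic energy, 30.5 kcal/mol in free energy; the correction is +13.9 kcal/mol. Two molecules become one unit at the saddle point, so free motion turns into vibration: the entropy term alone comes to +13.5 kcal/mol. Over 641 counted reactions of the class: a median of +14.4 kcal/mol, +13.4 kcal/mol to +15.5 kcal/mol for four in five; here it lies inside that range. For a further reaction of the class: its electronic barrier plus 14.4 kcal/mol, margin 1.1 kcal/mol: enough in at least four of five counted reactions. This reaction's own sum, 31.0 kcal/mol, misses the computed 30.5 kcal/mol by 0.5 kcal/mol: inside the margin.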